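Reading `CC(=O)O/[CH:7]=[CH:8]\[CH:1]=[CH2:3].C[C:4]#[C:6]C#N>>CC(=O)O[C@@H:7]1[CH:8]=[CH:1][CH2:3][C:4](C)=[C:6]1C#N`, I start with the bonds to make: C3-C4 and C7-C6, two new carbon-carbon bonds, while nothing in the drawing comes apart outright. The other changes are a reshuffle along the chain and across the alkyne. C3-C1 drops to a single bond, C8-C7 drops to a single bond, C1-C8 rises to a double bond, and C4-C6 goes from a triple bond to a double bond. The step drawn here, read from left to right, is a Diels-Alder reaction with an alkyne as the dienophile. The ester oxygen is attached to C7. On the alkyne, C4 carries the methyl group and C6 the cyano group. The product holds a six-membered ring made of C7, C8, C1, C3, C4 and C6.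

What I want from the computation is plain. How high is the barrier, how much energy comes out of the step, and how far do those two numbers differ from one level to another? The saddle point and the minima on both sides were optimised once, at B3LYP-D3(BJ)/def2-SVP, and every other level here is a single point on those geometries. The level is B3LYP-D3(BJ)/def2-SVP in the gas phase, the energies are given in electronic energy and a barrier is counted from the separated molecules, unless something else is named. On those structures the calculation gives a barrier that comes to 21.2 kcal/mol above the separated molecules, in electronic energy at B3LYP-D3(BJ)/def2-SVP in the gas phase. The step as a whole comes with a reaction energy of -60.5 kcal/mol between the separate, relaxed molecules of the two sides, in electronic energy at B3LYP-D3(BJ)/def2-SVP in the gas phase.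

Now the same functional with another basis set. What does B3LYP-D3(BJ)/def2-TZVP make of these structures? On those geometries the computation delivers a barrier that comes to 24.3 kcal/mol above the separated molecules, in electronic energy at B3LYP-D3(BJ)/def2-TZVP//B3LYP-D3(BJ)/def2-SVP in the gas phase. For the two sides of the step it has a reaction energy of -54.8 kcal/mol between the separate, relaxed molecules of the two sides, in electronic energy at B3LYP-D3(BJ)/def2-TZVP//B3LYP-D3(BJ)/def2-SVP in the gas phase. With B3LYP-D3(BJ)/def2-SVP as the reference, B3LYP-D3(BJ)/def2-TZVP//B3LYP-D3(BJ)/def2-SVP gives a barrier, counted from the separated molecules, that is 3.1 kcal/mol higher, in electronic energy in the gas phase.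

Next I keep that basis set and change the functional. What does PBE0-D3(BJ)/def2-TZVP say about the same saddle point? On the same geometries the computation yields a barrier that comes to 22.2 kcal/mol above the separated molecules, in electronic energy at PBE0-D3(BJ)/def2-TZVP//B3LYP-D3(BJ)/def2-SVP in the gas phase. Alongside it stands a reaction energy of -65.5 kcal/mol between the separate, relaxed molecules of the two sides, in electronic energy at PBE0-D3(BJ)/def2-TZVP//B3LYP-D3(BJ)/def2-SVP in the gas phase. With B3LYP-D3(BJ)/def2-SVP as the reference, PBE0-D3(BJ)/def2-TZVP//B3LYP-D3(BJ)/def2-SVP moves the barrier, counted from the separated molecules, by no more than 1.0 kcal/mol, in electronic energy in the gas phase: the two values count as about the same.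

One more functional comes on that basis set. What does ωB97M-V/def2-TZVP deliver? On those geometries the step carries a barrier that comes to 27.3 kcal/mol above the separated molecules, in electronic energy at ωB97M-V/def2-TZVP//B3LYP-D3(BJ)/def2-SVP in the gas phase. For the two ends of the step it has a reaction energy of -63.4 kcal/mol between the separate, relaxed molecules of the two sides, in electronic energy at ωB97M-V/def2-TZVP//B3LYP-D3(BJ)/def2-SVP in the gas phase. With B3LYP-D3(BJ)/def2-SVP as the reference, ωB97M-V/def2-TZVP//B3LYP-D3(BJ)/def2-SVP gives a barrier, counted from the separated molecules, that is 6.1 kcal/mol higher, in electronic energy in the gas phase.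

The last level swaps both the functional and the basis set. How does M06-2X/6-31G(d) treat these geometries? On the same geometries the computation returns a barrier that comes to 24.2 kcal/mol above the separated molecules, in electronic energy at M06-2X/6-31G(d)//B3LYP-D3(BJ)/def2-SVP in the gas phase. The step as a whole then shows a reaction energy of -64.6 kcal/mol between the separate, relaxed molecules of the two sides, in electronic energy at M06-2X/6-31G(d)//B3LYP-D3(BJ)/def2-SVP in the gas phase. With B3LYP-D3(BJ)/def2-SVP as the reference, M06-2X/6-31G(d)//B3LYP-D3(BJ)/def2-SVP gives a barrier, counted from the separated molecules, that is 3.0 kcal/mol higher, in electronic energy in the gas phase.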